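`CC(=O)O[C@@H]1OC(=O)[C@@](C)([C:2](C)=[O:6])[C@@H]1C.[RuH:3]<-1<-2<-3<-4<-5<-6([N](CC[NH2:5]6)S(c6ccc(cc6)C)(=O)=O)<-[cH]6[c]5([cH]1[c]4(C)[cH]3[c]26C)C`

The lactone ring, its acetate group and its methyl groups stay the same on both sides of the step. N5 also stays bonded to Ru3. I write the step out. `CC(=O)O[C@@H]1OC(=O)[C@@](C)([C:2](C)=[O:6])[C@@H]1C.[RuH:3]<-1<-2<-3<-4<-5<-6([N](CC[NH2:5]6)S(c6ccc(cc6)C)(=O)=O)<-[cH]6[c]5([cH]1[c]4(C)[cH]3[c]26C)C>>CC(=O)O[C@@H]1OC(=O)[C@@](C)([C@H:2](C)[OH:6])[C@@H]1C.[Ru:3]<-1<-2<-3<-4<-56([N](S(=O)(=O)c7ccc(cc7)C)CC[NH:5]6)<-[c]6([cH]5[c]1(C)[cH]2[c]3(C)[cH]64)C`. I ask what kind of step this is. The step is the reduction of a carbonyl group by a ruthenium hydride and the amine bound beside it. I turn to the metal. The ligands of Ru3 at the start include mesitylene and a tosylated ethylenediamine. Energies and structures were obtained with a neural network potential, OrbMol v2. Now I find the moving atoms. As drawn, C2-H3 and O6-H5 form while Ru3-H3 and N5-H5 break. C2-O6 is the ketone on the quaternary carbon of the lactone ring. H3 is the hydride, and H5 is the proton on the amine N5. The ketone becomes a secondary alcohol, with a new stereocentre at C2.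

The drawing leaves me questions. Do the partners stay together? Do the hydride and the proton travel as a single event, or does the hydride go ahead? Which hydrogen has gone further at the transition state? What does the climb cost, and does the end pay it back?

I take the shapes now. The two drawn molecules form one complex at the start and at the end. Bond lengths at the start and the end are left out, as too few were checked. I follow the hydride. Ru3-H3 is 1.91 Å at the top of the barrier, and C2-H3 reads 1.22 Å at the top of the barrier. I follow the proton. N5-H5 measures 1.19 Å at the top of the barrier, and O6-H5 reads 1.32 Å at the top of the barrier. At the transition state the hydride lies nearer to carbon than to the metal but still bridges both, and the proton is on the move. I check how each hydrogen sits between its partners. The angle Ru3-H3-C2 measures 150° at the top of the barrier, and at the top of the barrier the angle N5-H5-O6 comes to 166°. The old carbonyl and the amine tether give me the rest. At the top of the barrier O6-C2 comes to 1.33 Å, and Ru3-N5 is 2.09 Å at the top of the barrier. Now the order of events. A stop on the way, at an ion pair in which only the hydride has moved, is not ruled out by this method, and it would mean a second saddle point.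

I turn to the energies. OrbMol v2 was fitted to ωB97M-V/def2-TZVPD, and a small network trained at this level on similar steps corrected its electronic energies. Zero-point energy is left out of the electronic energies, and a hydrogen moves in this step. Gas-phase electronic energy is meant, measured from the starting minimum. The path passes a saddle point 16.4 kcal/mol above the start. Just one starting conformer and arrangement of the partners was followed. The end lies 3.2 kcal/mol above the start. I also note a barrier of 13.2 kcal/mol for the way back.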